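`O[CH:6]=[O:5].C/[CH:4]=[CH:8]\N`

Begin with the ring of four reacting atoms at the saddle point, C4, C6, O5 and C8, and with the reaction that holds them: `O[CH:6]=[O:5].C/[CH:4]=[CH:8]\N>>C[CH:4]1[CH:6](O)[O:5][CH:8]1N`. A carbon-carbon bond forms, a carbon-oxygen bond forms, a carbon-carbon double bond becomes a single bond and a carbon-oxygen double bond becomes a single bond: this pattern the step shares with the other members of its class, steps that start from two molecules, all from a public data set, all recomputed at one level. Membership goes by the changing bonds and by which of them share an atom, not by what else the molecules bear; the largest member has 10 non-hydrogen atoms.

What are the two molecules? One is formic acid, `O[CH:6]=[O:5]`: its carbon C6 bears a hydrogen and a hydroxyl group and is double-bonded to O5. The other is an alkene, `C/[CH:4]=[CH:8]\N`: C4 bears a hydrogen and a methyl group, C8 bears a hydrogen and an amino group, and the methyl and amino groups are drawn cis across the double bond C8-C4.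

Which bonds change, and between which atoms? Between the two molecules, C4-C6 forms, joining the methyl-bearing carbon to the acid carbon, and C8-O5 forms, joining the amino-bearing carbon to the oxygen of the acid's double bond. Within the molecules, C8-C4 drops to a single bond and C6-O5 drops to a single bond.

And what is new in the product, `C[CH:4]1[CH:6](O)[O:5][CH:8]1N`? It has a ring that holds O5 between C6 and C8, with C4 bonded to both of those carbons. C4 now bears the methyl group and a hydrogen, C6 the hydroxyl group and a hydrogen, and C8 the amino group and a hydrogen.

In this class two molecules meet at the saddle point; its barriers here are measured from the separated molecules, at B3LYP-D3(BJ)/def2-SVP, gas phase, on that level's own geometries and harmonic frequencies. The zero-point energy is the vibrational energy left at absolute zero; the saddle point's share less the starting point's is added to the electronic barrier. This step has an electronic barrier of 37.3 kcal/mol; with zero-point energy it stands at 38.6 kcal/mol: a correction of +1.3 kcal/mol. In the 181 steps counted for this class the median correction is +1.0 kcal/mol, four in five from +0.1 kcal/mol to +2.0 kcal/mol; this step's correction lies inside that range. With 1.0 kcal/mol added, the electronic barrier met the barrier with zero-point energy within 1.0 kcal/mol in at least four of five counted steps; the same serves for a further step of the class. This step's own sum, 38.3 kcal/mol, misses the computed 38.6 kcal/mol by 0.3 kcal/mol: inside the margin.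

How often such an estimate holds was counted on some computed cases of the class; for further cases it may hold less often.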